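The bonds to be made and broken in `C[C:7](CCC#N)([CH3:9])[N+:2](=[O:3])[O-:1]>>C[C:7](CCC#N)=[CH2:9].[N:2](=[O:3])[OH:1]` are H9-O1, which forms, and H9-C9 and C7-N2, which break. The step drawn here, read from left to right, is a five-centre loss of nitrous acid from a nitroalkane. The reactant `C[C:7]([CH3:9])(CCC#N)[N+:2](=[O:3])[O-:1]` is a nitroalkane whose nitro group stands on a quaternary carbon, C7. Besides N2, C7 bears three carbon substituents: an unlabelled methyl group, the methyl carbon C9, and a two-carbon chain that ends in a cyano group. C9 carries three hydrogens, of which H9 is the one that reacts. N2 carries a formal positive charge and is bonded to two oxygens, O3 by a double bond and O1 by a single bond, with a formal negative charge on O1. H9, C9, C7, N2 and O1 lie in one unbroken chain of bonds in the reactant. Two products result. In the alkene `[CH2:9]=[C:7](C)CCC#N`, C9-C7 rises to a double bond, which leaves C9 a methylene end and C7 with its methyl group and the cyano-bearing chain. In `[O:3]=[N:2][OH:1]`, O1 bears the former H9, and N2 and O1 are neutral. The two barriers told here count from the reactant at its lowest located minimum; in this class one molecule passes through the saddle point; all at B3LYP-D3(BJ)/def2-SVP in the gas phase, the geometries and harmonic frequencies too. To the electronic barrier is added the change in zero-point energy, the energy that a molecule's vibrations keep even at absolute zero. The correction of -5.0 kcal/mol carries this step's electronic barrier, 43.0 kcal/mol, to the barrier with zero-point energy, 38.0 kcal/mol. 94 steps of the class are counted: their median correction is -5.3 kcal/mol, and four of five run from -5.5 kcal/mol to -4.9 kcal/mol; this step's correction lies inside that range. Expect a further step's barrier with zero-point energy to be its electronic barrier less 5.3 kcal/mol, with a margin of 0.4 kcal/mol, as in at least four of five counted steps of the class. Applied here the rule yields 37.7 kcal/mol, the calculation 38.0 kcal/mol; that leaves 0.3 kcal/mol, which is inside the margin.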